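Here is the problem I set myself. Take the step `O=[CH:6][CH2:3][C@H:1]1CN1>>C1N[C:1]1=[CH2:3].O=[CH2:6]`. How high is the barrier, and how long are C6-H1, C1-H1 and C6-C3 at the transition state? What follows is electronic energy at ωB97X-D3/def2-TZVP in the gas phase wherever nothing else is named, with each barrier counted from the reactant as the data set optimised it. The energies at ωB97X-D3/def2-TZVP are those of the data set of Grambow, Pattanaik and Green; the set checked that the motion of the imaginary mode fits the bonds that change and reports no path followed down from the saddle point; bond orders, charges and any energy named at B3LYP-D3(BJ)/def2-SVP are ours, on the data set's geometries.

I read the reactant. A three-membered ring of two carbons and a nitrogen. The ring carbon C1 bears H1 and the methylene C3. C3 bears the aldehyde carbon C6. That is the whole chain.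

I read the product side. One molecule keeps the small ring, now with a methylene group doubly bonded to C1. The other is formaldehyde, and its carbon is C6, now holding the former H1.

So I list the changes. C6-C3 breaks. C1-H1 breaks. C6-H1 forms. C3-C1 rises to a double bond. Three bonds made or broken, one raised.

Which atoms take part? C1, C3, C6 and H1. I count four, and they close a ring of four atoms at the saddle point. H1 leaves one corner for the opposite one.

Where does H1 sit in that ring? The calculation gives C6-H1 at 1.22 Å at the transition state and C1-H1 at 1.68 Å. For reference, it gives C1-H1 at 1.09 Å in the reactant as the data set optimised it.

And the carbon-carbon bond that has to go? The calculation gives C6-C3 at 1.71 Å at the transition state. The same bond appears as C6-C3 at 1.50 Å in the reactant as the data set optimised it.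

Lengths alone do not tell me shares of change. I need bond orders: by bond order is meant the Wiberg bond order in the IAO basis, by charge the IAO charge, at B3LYP-D3(BJ)/def2-SVP on the data set's geometries. On how far each has come: C1-H1 has made 81% of its change in bond order at the transition state, and C6-H1 has made 72% of its change in bond order. For the carbon-carbon bond, C6-C3 has made 34% of its change in bond order. I commit to this much: at the transition state, C1-H1 is further along than C6-C3.

Is the saddle point a true one? The calculation gives a single imaginary frequency of 1044i cm-1.

Where does it lie between the two sides? By the calculation, the transition state is late.

Now the height. The calculation gives an 85.7 kcal/mol barrier in electronic energy at ωB97X-D3/def2-TZVP in the gas phase (above the reactant as the data set optimised it).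

What does the product side cost? The calculation gives a reaction energy of 35.2 kcal/mol in electronic energy at ωB97X-D3/def2-TZVP in the gas phase (between the two sides as the data set optimised them).

And the way back? It comes out as a reverse barrier of 50.5 kcal/mol in electronic energy at ωB97X-D3/def2-TZVP in the gas phase (above the products as the data set optimised them together, as one complex).

In short: a barrier of 85.7 kcal/mol in electronic energy at ωB97X-D3/def2-TZVP in the gas phase (above the reactant as the data set optimised it); C6-H1 at 1.22 Å and C1-H1 at 1.68 Å and C6-C3 at 1.71 Å at the transition state.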